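`C/[CH:9]=[C:7](/O)[C:4](=O)[CH2:1]N`

What does one hydroxy group on C7 do to a shift in which C1 moves from C4 to C9 across a ring of four atoms?

Let us put the hydroxy member on the board: `C/[CH:9]=[C:7](/O)[C:4](=O)[CH2:1]N>>C[C@H:9]([C:7](O)=[C:4]=O)[CH2:1]N`. The hydrogen member starts from `C/[CH:9]=[CH:7]\[C:4](=O)[CH2:1]N`, with a hydrogen on C7 in place of the hydroxy group. We read along the chain. C1 is a methylene carrying the amino group and bonded to the carbonyl carbon C4; C4 is bonded to C7, and C7 is doubly bonded to C9, which carries the methyl group. Across the step, C1-C9 forms and C1-C4 breaks, while C4-C7 rises to a double bond and C7-C9 drops to a single bond.

Now the place of the change. C7 neither gains nor loses a neighbour: its two bonds change order, and it stands next to C4, which loses C1, and next to C9, which gains it. So the group sits one bond from each end of the migration.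

How high is the barrier in each member? What follows is electronic energy at ωB97M-V/def2-TZVP on geometries from B3LYP-D3(BJ)/def2-SVP in the gas phase wherever nothing else is named, with each barrier counted from the minimum at the reactant end of the path. The calculation finds that from the hydrogen member to the hydroxy member the barrier in electronic energy above the minimum at the reactant end of the path at ωB97M-V/def2-TZVP//B3LYP-D3(BJ)/def2-SVP in the gas phase goes up by 4.3 kcal/mol, from 88.7 kcal/mol to 93.0 kcal/mol.

Now we look at each transition state, with C1, C4, C7 and C9 as the ring of four atoms. Charges are IAO charges and bond orders are Wiberg bond orders in the IAO basis, at B3LYP-D3(BJ)/def2-SVP. C4 is the atom that lets C1 go, and C9 is the atom that takes it up. Which of C1-C4 and C1-C9 has come further in each member? At the transition state of the hydrogen member, C1-C4 is further along than C1-C9, and at the transition state of the hydroxy member, C1-C4 is further along than C1-C9.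

How far have the bonds come overall, and how evenly? The two members are about the same in the mean share of their change in bond order that the two forming and breaking bonds have made and the synchronicity, all at the transition state. As for the place of the saddle point on the path, the transition state is central in both members.

Where does each step end? In the calculation, the reaction energy in electronic energy between the minima at the two ends of the path at ωB97M-V/def2-TZVP//B3LYP-D3(BJ)/def2-SVP in the gas phase for the hydroxy member, 19.9 kcal/mol, is higher than that for the hydrogen member, 3.5 kcal/mol.

That leaves the charges on the three carbons that exchange bonds. Turning to the atom that lets C1 go, the charge on C4 at the transition state of the hydrogen member, 0.32 e, is more positive than that at the transition state of the hydroxy member, 0.23 e. For the migrating carbon itself, the charge on C1 at the transition state of the hydrogen member, -0.24 e, is more negative than that at the transition state of the hydroxy member, -0.20 e. For the receiving end, the charge on C9 at the transition state of the hydroxy member, -0.10 e, is more negative than that at the transition state of the hydrogen member, -0.03 e.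

Does the charge on C9 at the transition state go along with the barrier in this pair?

In this pair the lower barrier in electronic energy above the minimum at the reactant end of the path at ωB97M-V/def2-TZVP//B3LYP-D3(BJ)/def2-SVP in the gas phase goes with the less negative charge on C9 at the transition state.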